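In `N#C[C:6]#[N+:8][O-:9]` a cyano group sits on C6, the carbon of the nitrile oxide unit; C6 is triple-bonded to N8, and N8 is bonded to O9, with a positive formal charge on N8 and a negative one on O9. In `COC(=O)[C:5](SC)=[CH2:7]` a methyl ester group and a methylthio group both sit on C5, and C5 is double-bonded to C7, a methylene end. The step as drawn is `N#C[C:6]#[N+:8][O-:9].COC(=O)[C:5](SC)=[CH2:7]>>COC(=O)[C@@:5]1(SC)[O:9][N:8]=[C:6](C#N)[CH2:7]1`. As drawn, from left to right, this step is a 1,3-dipolar cycloaddition of a nitrile oxide to an alkene. The carbon end of the nitrile oxide meets the methylene end of the alkene, and C6-C7 forms. At the other end, O9 attaches to the substituted alkene carbon, and O9-C5 forms. C6-N8 drops to a double bond, and C7-C5 drops to a single bond. The product `COC(=O)[C@:5]1(SC)[CH2:7][C:6](C#N)=[N:8][O:9]1` holds a five-membered ring, in the sequence C5, O9, N8, C6, C7, and it carries no formal charges. C5 is a stereocentre there, drawn as one enantiomer. The geometries are those optimised in the gas phase, and a solvent model enters by single-point energies on them; all barriers rest on electronic energies from B3LYP-D3(BJ)/def2-SVP; the zero of every barrier is the separated molecules. From the gas phase to a conductor-like polarizable continuum model of toluene this step's barrier goes from 3.1 kcal/mol to 4.0 kcal/mol: a change of +0.9 kcal/mol. With 1,540 steps of this class counted, the same change of medium shifts the barrier by +0.9 kcal/mol in the median, and by +0.5 kcal/mol to +1.5 kcal/mol in eight of ten; this step, itself counted, lies within that span. Turning to a further step of this class, the barrier in the conductor-like model of toluene is estimated as the one in the gas phase plus 0.9 kcal/mol; the margin on that is 0.6 kcal/mol, the span's greatest distance from the median; the margin is as wide as the shift scatters in the class and says nothing of a model's accuracy; more than half of the median shift is margin here (0.6 kcal/mol of 0.9 kcal/mol): the direction carries to a further step, the size much less so. For the step at hand, 3.1 kcal/mol plus 0.9 kcal/mol gives 4.0 kcal/mol, the very value computed in the conductor-like model of toluene, to the tenth; had nothing been added, 0.9 kcal/mol would lie between the two.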